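Question: which bonds have to be made and broken in `O=[N+]([O-])c1ccc(-c2ccc(-[c:8]3[o:9][c:6](=O)[s:3][n:2]3)s2)cc1>>O=[C:6]=[O:9].O=[N+]([O-])c1ccc(-c2ccc([C:8]#[N+:2][S-:3])s2)cc1`, and what stands on each side of the arrow?

C8-O9 and S3-C6 have to be broken, and the bonds to be made are multiple bonds between atoms that are joined on the left as well: C6-O9 rises to a double bond, and C8-N2, drawn double in the ring, stands as a triple bond on the right. As drawn, from left to right, this step is a loss of carbon dioxide from a 1,3,4-oxathiazol-2-one to a nitrile sulfide.

The reactant is a five-membered ring of two carbons, one oxygen, one sulfur and one nitrogen, with no formal charge on any ring atom. C6 lies between O9 and S3 and carries an exocyclic carbonyl oxygen; C8 lies between O9 and N2, and S3 and N2 are neighbours. C8 carries a thiophene ring, joined through a carbon next to the thiophene sulfur; the carbon on the other side of that sulfur bears a benzene ring, which holds a nitro group para to the link. Neither S3 nor N2 carries a substituent outside the ring.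

Two molecules stand on the right. The first, `O=[C:6]=[O:9]`, is carbon dioxide, with C6 doubly bonded to O9 and to the exocyclic oxygen. The second, `O=[N+]([O-])c1ccc(-c2ccc([C:8]#[N+:2][S-:3])s2)cc1`, is the nitrile sulfide, an open chain of C8, N2 and S3 on the thiophene ring. N2 bears a formal positive charge, and S3, with N2 as its one neighbour, bears a formal negative charge.

The energies are electronic, in the gas phase; reaction energies are differences between the separate, relaxed molecules of the two sides; the two levels differ in how the energy is computed, not in the structures: the geometries are those of B3LYP-D3(BJ)/def2-SVP. This step's reaction energy is 13.3 kcal/mol at B3LYP-D3(BJ)/def2-SVP and 22.6 kcal/mol at ωB97M-V/def2-TZVP: the reaction energy shifts by +9.3 kcal/mol. Among the 261 steps counted for this class, shifts run from +6.1 kcal/mol to +9.0 kcal/mol in eight cases of ten, with a median of +7.5 kcal/mol; among those counted, this step lies over that span. With a further step of this class in hand, add 7.5 kcal/mol to its reaction energy at B3LYP-D3(BJ)/def2-SVP to estimate the one at ωB97M-V/def2-TZVP; 1.5 kcal/mol is the margin (how far that span reaches from its median); such a margin covers the move from one level to the other and says nothing of the error left at the second. This step by the rule: 13.3 kcal/mol plus 7.5 kcal/mol comes to 20.8 kcal/mol; at ωB97M-V/def2-TZVP the calculation gives 22.6 kcal/mol; the two values lie 1.8 kcal/mol apart, outside the margin.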